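On the left of `O=c1o[cH:7][cH:3][cH:2][cH:6]1.O=C/[CH:4]=[CH:1]/c1ccco1>>O=C[C@H:4]1[C@@H:6]2C(=O)O[C@@H:7]([CH:3]=[CH:2]2)[C@@H:1]1c1ccco1`, C6 of the pyrone ring sits next to the lactone carbonyl carbon and C7 sits on the ring oxygen, while C4 of the alkene carries the aldehyde group and C1 carries the furan ring. The step drawn here, read from left to right, is a Diels-Alder reaction of a 2-pyrone with an alkene. C6-C4 and C7-C1 form as new bonds, so the two molecules close a bridged bicyclic lactone. C2-C3 rises to a double bond, while C6-C2, C3-C7 and C4-C1 each drop to a single bond.

The forecaster reasoned that the aldehyde group would activate the alkene through intact conjugation. It expected the furyl group to extend that conjugation. The lactone carbonyl should make the pyrone a moderately electron-poor diene and no very fast partner, so the forecaster expected a barrier in the usual range for a substituted diene with such an alkene. The forecaster reasoned that two sigma bonds replacing two pi bonds should release much energy. It expected part of that release to be paid back by the lost cyclic delocalisation of the pyrone, by the bridged shape of the lactone, and by the lost conjugation of the aldehyde and furyl groups. The step should then be clearly downhill but moderated.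

What follows is electronic energy at ωB97M-V/def2-TZVP on geometries from B3LYP-D3(BJ)/def2-SVP in the gas phase, with each barrier counted from the separated molecules, wherever nothing else is named. The calculation gives a barrier of 19.5 kcal/mol at ωB97M-V/def2-TZVP//B3LYP-D3(BJ)/def2-SVP in the gas phase, in electronic energy, above the separated molecules. The blind forecast of 20.0 kcal/mol for the barrier in electronic energy above the separated molecules at ωB97M-V/def2-TZVP//B3LYP-D3(BJ)/def2-SVP in the gas phase came out 0.5 kcal/mol too high, which counts as a hit.

Zero-point energy is the energy of vibration that a molecule retains in its lowest vibrational state. Its inclusion leads to a barrier of 20.8 kcal/mol at ωB97M-V/def2-TZVP//B3LYP-D3(BJ)/def2-SVP in the gas phase, in electronic energy with zero-point energy, above the separated molecules. At the level of the geometries, the same step appears as a shift: at B3LYP-D3(BJ)/def2-SVP in the gas phase, electronic energy with zero-point energy in place of electronic energy raises the barrier, counted from the separated molecules, by 1.3 kcal/mol. Enthalpy comes next, with a barrier of 20.2 kcal/mol at ωB97M-V/def2-TZVP//B3LYP-D3(BJ)/def2-SVP in the gas phase, in enthalpy, above the separated molecules. At B3LYP-D3(BJ)/def2-SVP in the gas phase, enthalpy in place of electronic energy moves the barrier, counted from the separated molecules, by 0.7 kcal/mol: the two values count as about the same. Free energy brings a barrier of 34.4 kcal/mol at ωB97M-V/def2-TZVP//B3LYP-D3(BJ)/def2-SVP in the gas phase, in free energy (harmonic, 1 atm), above the separated molecules. At B3LYP-D3(BJ)/def2-SVP in the gas phase, free energy (harmonic, 1 atm) in place of electronic energy raises the barrier, counted from the separated molecules, by 14.9 kcal/mol. A new treatment of the low modes leads to a barrier of 35.1 kcal/mol at ωB97M-V/def2-TZVP//B3LYP-D3(BJ)/def2-SVP in the gas phase, in free energy (low modes after Grimme, 1 atm), above the separated molecules. A change of standard state alone leads to a barrier of 32.5 kcal/mol at ωB97M-V/def2-TZVP//B3LYP-D3(BJ)/def2-SVP in the gas phase, in free energy (harmonic, 1 M), above the separated molecules. With both changes in place, the climb stands at a barrier of 33.2 kcal/mol at ωB97M-V/def2-TZVP//B3LYP-D3(BJ)/def2-SVP in the gas phase, in free energy (low modes after Grimme, 1 M), above the separated molecules.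

Across methods, the barrier in electronic energy above the separated molecules in the gas phase, always with the saddle point and the minima on both sides as optimised at B3LYP-D3(BJ)/def2-SVP, comes to 16.6 kcal/mol at B3LYP-D3(BJ)/def2-SVP, 16.6 kcal/mol at B3LYP-D3(BJ)/6-31G(d), 21.0 kcal/mol at ωB97X-D/6-311+G(d,p) and 19.5 kcal/mol at ωB97M-V/def2-TZVP. Two of these values can be set against the level of the geometries. Set against B3LYP-D3(BJ)/def2-SVP, B3LYP-D3(BJ)/6-31G(d)//B3LYP-D3(BJ)/def2-SVP moves the barrier, counted from the separated molecules, by 0.0 kcal/mol: the two values count as about the same; both barriers are in electronic energy in the gas phase. Set against B3LYP-D3(BJ)/def2-SVP, ωB97X-D/6-311+G(d,p)//B3LYP-D3(BJ)/def2-SVP raises the barrier, counted from the separated molecules, by 4.4 kcal/mol; both barriers are in electronic energy in the gas phase.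

The path has a reaction energy of -6.8 kcal/mol at B3LYP-D3(BJ)/def2-SVP in the gas phase, in electronic energy, between the minima at the two ends of the path. The step shows a reaction energy of -17.6 kcal/mol at ωB97M-V/def2-TZVP//B3LYP-D3(BJ)/def2-SVP in the gas phase, in electronic energy, between the minima at the two ends of the path. The calculation adds a reaction energy of -23.1 kcal/mol at ωB97M-V/def2-TZVP//B3LYP-D3(BJ)/def2-SVP in the gas phase, in electronic energy, between the separate, relaxed molecules of the two sides. The blind forecast of -22.0 kcal/mol for the reaction energy in electronic energy between the separate, relaxed molecules of the two sides at ωB97M-V/def2-TZVP//B3LYP-D3(BJ)/def2-SVP in the gas phase came out 1.1 kcal/mol too high, which counts as a hit.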